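Question: given `C/[CH:5]=[CH:6]\O` and `C=[C:3](C)[NH:8]N` combining to `C=[C:3](C)[C@@H:6](O)[C@@H:5](C)[NH:8]N`, how high is the barrier, how long are the two nitrogen-carbon contacts at the transition state, and where between reactants and product does that transition state lie?

The forecaster thought at once of a sigma bond adding across a double bond. It reasoned that the four reacting atoms would have to close a four-membered arrangement, and it judged such an arrangement to be unfavourable in orbital terms. The forecaster saw neither a catalyst nor a proton relay to help, so it expected a very costly climb. It thought that the lone pair on the nitrogen, sharpened by the neighbouring amino group, could soften this somewhat. The forecaster argued that the hydroxyl group of the enol would polarise the double bond against attack of the nitrogen at C5, and it concluded that this mismatch would keep the climb costly.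

On the geometry, the forecaster reasoned that the vinylic carbon would have to be largely released by the nitrogen before it could bind to C6, so the breaking bond should be strongly stretched. It expected the nitrogen to be well along in bonding to C5, with a correspondingly tight contact there. The forecaster pictured one bond largely broken, one largely formed and the third holding back, and on that count it guessed a central transition state.

What the drawn structures themselves say is this. In the reactants, C3 carries a methylene end, a methyl group and the nitrogen N8, which in turn carries an amino group. C5 bears a methyl group, and C6 bears the hydroxyl group. In the product, C3-C6 forms and N8-C5 forms, while N8-C3 breaks. C6-C5 drops to a single bond. At the transition state the reacting atoms C3, N8, C5 and C6 make up a ring of four atoms.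

Bond orders (Wiberg, IAO basis) and IAO charges are ours, at B3LYP-D3(BJ)/def2-SVP on the geometries of the RGD1 data set. The saddle point and the energies are that set's own: electronic energies at B3LYP-D3/TZVP in the gas phase, each side as the set optimised it, each molecule on its own. The set assigned the saddle point to this reaction with a trained classifier, and it reports no path followed from it at a DFT level.

The geometry comes before the energies. For the new nitrogen-carbon contact, the optimised saddle point has an N8-C5 distance of 1.96 Å at the transition state. The forecast of 1.60 Å for N8-C5 was 0.36 Å too short. The bond that has to be given up appears there with an N8-C3 distance of 1.54 Å. On this breaking bond, the forecast of 2.10 Å for N8-C3 was 0.56 Å too long. The carbon-carbon contact completes the ring with a C3-C6 distance of 1.74 Å.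

The bond orders describe the same picture in another currency. The former double bond of the enol has a C6-C5 bond order of 1.12. For the two forming bonds, C3-C6 has made 68% of its change in bond order, and N8-C5 has made 48% of its change in bond order. For the breaking one, N8-C3 has made 25% of its change in bond order. The guess that C3-C6 would hold back was a miss: it is further along than either nitrogen-carbon bond. Averaging gives the overall position: on average the three forming and breaking bonds stand at 47% of their change in bond order. As to where the saddle point lies, the blind forecast that the transition state would be central holds: the saddle point is central.

Now the energies. The product side is reached with a reaction energy that comes to -17.7 kcal/mol. The way back has a reverse barrier above the product that comes to 81.9 kcal/mol. In the forward direction the calculation gives a 64.3 kcal/mol barrier above the separate reactants. The blind forecast of 85.0 kcal/mol for the barrier was 20.7 kcal/mol too high.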